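`C/[C:9]([CH:3]=[CH2:7])=[CH:5]/[CH:11]=[CH:4]\[CH3:8]>>C[C:9](=[CH:3]/[CH3:7])/[CH:5]=[CH:11]\[CH:4]=[CH2:8]`

`F/[C:9]([CH:3]=[CH2:7])=[CH:5]/[CH:11]=[CH:4]\[CH3:8]>>F[C:9](=[CH:3]/[CH3:7])/[CH:5]=[CH:11]\[CH:4]=[CH2:8]`

As drawn, from left to right, either reaction is a [1,7]-sigmatropic hydrogen shift.

Same in both, the methyl member and the fluoro member: an open chain of seven carbons, running from C7 through C3, C9, C5, C11 and C4 to C8, with double bonds at C3-C7, C5-C9 and C4-C11. Each reactant is a triene with a methylene end at C7 and a methyl end at C8, and that methyl end carries H8. H8-C7 forms and H8-C8 breaks. Along the chain, C3-C7, C5-C9 and C4-C11 each drop to a single bond, while C9-C3, C11-C5 and C8-C4 each rise to a double bond. The one change is the group on C9: a methyl group in the methyl member, a fluorine atom in the fluoro member. C9 is next to neither C7 nor C8; it sits further off, two bonds from C7 and four from C8. Each product is again a triene, now with a methyl end at C7 and a methylene end at C8, the group still on C9.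

For either member a barrier is the height above the reactant at its lowest located minimum; the barriers are told in electronic energy, all of them at B3LYP-D3(BJ)/def2-SVP; two barriers that lie 1.0 kcal/mol or less apart count as too close to call; one set of geometries, from the gas phase, serves both media.

For the methyl member the barrier in the gas phase is 24.3 kcal/mol, for the fluoro member it is 23.3 kcal/mol: the two lie 1.0 kcal/mol apart, too close to call.

The barriers in a conductor-like polarizable continuum model of toluene are 24.7 kcal/mol for the methyl member and 23.5 kcal/mol for the fluoro member: the two lie 1.2 kcal/mol apart, and the fluoro member has the lower barrier.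

From the gas phase to the conductor-like model of toluene the methyl member's barrier moves by +0.4 kcal/mol and the fluoro member's by +0.2 kcal/mol; the gap between the two, counted as the fluoro member's barrier less the methyl member's, changes from -1.0 kcal/mol to -1.2 kcal/mol, by 0.2 kcal/mol.

Among 164 counted pairs that 66 reactions of the class form, 0.3 kcal/mol is the median size of a barrier's move and 0.1 kcal/mol that of a gap's; eight of ten gaps move by 0.3 kcal/mol or less; where the gap is called in the gas phase, in 102 pairs, the order holds in the conductor-like model of toluene in 98, turns in none and is too close to call in 4; the count holds this pair too.

With a further pair of the class in view, the estimate of the gap in the conductor-like model of toluene is the gap in the gas phase, to within 0.3 kcal/mol in eight cases of ten; the barriers themselves move at least twice as far: 0.3 kcal/mol in the median against 0.1 kcal/mol; the 0.3 kcal/mol comes from the spread of the gaps' moves and holds nothing of the error of the continuum model.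

The gap of this pair moves by 0.2 kcal/mol, which lies within the 0.3 kcal/mol of eight in ten; and an order that cannot be called in the gas phase is called in the conductor-like model of toluene: the lower barrier is the fluoro member's.

How often such an estimate holds was counted on some computed cases of the class; for further cases it may hold less often.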